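Let us put the structure up and start where the forecaster started. The forecaster thought at once of a shift in which an allyl vinyl ether reorganises within a single event. We can read the skeleton from `C1COC([C@@H:8]([O:6][CH:5]=[CH2:4])[CH:1]=[CH2:9])O1`: O6 carries the vinyl unit C5 and C4, and it is also bonded to C8, which carries the second vinyl unit, C1 and C9, as well as the five-membered acetal ring. On the way to `C1COC(/[CH:8]=[CH:1]/[CH2:9][CH2:4][CH:5]=[O:6])O1`, C4-C9 forms and O6-C8 breaks. C5-O6 rises to a double bond, C8-C1 rises to a double bond, C4-C5 drops to a single bond and C1-C9 drops to a single bond. The six reacting atoms close a ring at the transition state, and the shape we are given is a chair.

Now the reasoning toward the barrier. The forecaster reasoned that cleavage at C8 should build some positive character on that carbon, and that the acetal group next to it should pull electron density away by induction and give no help. It thought that an alkyl-type group at this position would otherwise cost the rearrangement next to nothing. The forecaster expected a barrier close to that of the parent ether without substituents, pushed up slightly by the acetal.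

For the geometry, the forecaster pictured a roomy chair in which the two sigma bonds would change fairly evenly, with cleavage somewhat further along in distance than closure. It reasoned that the acetal should make the arrangement marginally more dissociative, so it guessed the oxygen-carbon distance a touch longer than it otherwise would have. The forecaster judged that the saddle point would lie roughly midway between the two ends, so its guess was central.

We turn to the optimised geometry, beginning with the new carbon-carbon contact. The saddle point has C4-C9 measuring 2.40 Å at the transition state, against C4-C9 measuring 1.55 Å at the product end of the path. The blind forecast of 2.25 Å for C4-C9 at the transition state was 0.15 Å too short, which counts as a hit. The ether bond starts with O6-C8 measuring 1.43 Å at the reactant end of the path, and in the chair we find O6-C8 measuring 1.94 Å at the transition state. On this distance, the forecast of 1.95 Å for O6-C8 was 0.01 Å too long, which counts as a hit.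

Next we ask how high the chair sits, and we fix the convention: what follows is electronic energy at M06-2X/def2-TZVP on geometries from B3LYP-D3(BJ)/def2-SVP in the gas phase wherever nothing else is named, with each barrier counted from the minimum at the reactant end of the path. The calculation gives a barrier in electronic energy above the minimum at the reactant end of the path at M06-2X/def2-TZVP//B3LYP-D3(BJ)/def2-SVP in the gas phase that comes to 31.6 kcal/mol. The blind forecast of 27.0 kcal/mol for the barrier in electronic energy above the minimum at the reactant end of the path at M06-2X/def2-TZVP//B3LYP-D3(BJ)/def2-SVP in the gas phase was 4.6 kcal/mol too low.

What remains is where along the path the saddle point lies. A word on terms: by bond order is meant the Wiberg bond order in the IAO basis, by charge the IAO charge, at B3LYP-D3(BJ)/def2-SVP. For the closing bond, C4-C9 has made 29% of its change in bond order at the transition state, and for the opening one, O6-C8 has made 55% of its change in bond order. By this measure, the two sigma bonds change less evenly than the forecaster pictured. Across the pair, the two forming and breaking bonds have made 42% of their change in bond order on average. As to the position, the blind forecast that the transition state would be central holds: this is a central transition state.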